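`C[c:8]1[n:2][n:6](-c2ccc(Cl)cc2)[c:4](=O)[o:9]1`

Start with what you can see in the drawing. The reactant is a five-membered ring. C8 carries a methyl group and N6 carries a para-chlorophenyl group. C4 carries the carbonyl oxygen, O9 bridges C4 and C8, and N2 links C8 to N6. Here is the step: `C[c:8]1[n:2][n:6](-c2ccc(Cl)cc2)[c:4](=O)[o:9]1>>C[C:8]#[N+:2][N-:6]c1ccc(Cl)cc1.O=[C:4]=[O:9]`. The step drawn here, read from left to right, is a loss of carbon dioxide from a 1,3,4-oxadiazol-2(3H)-one to a nitrile imine. Which bonds go? C8-O9 breaks and N6-C4 breaks.

What would you predict from the structures alone? Opening the ring should cost two sigma bonds and the ring's stabilization. Carbon dioxide should pay some of that back, and the triple bond of the nitrile imine should too. The forecaster judged the nitrile imine a reactive, high-energy dipole. It concluded that the reaction would cost energy, though carbon dioxide should be a good enough fragment to hold that cost down. The forecaster reasoned that the saddle point would have to lengthen two bonds at once. The aryl group on N6 should ease this somewhat. The barrier should stand above the reaction energy, since the way back should also have a barrier of its own.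

How high is the climb, then? You need the ground rules here: what follows is electronic energy at ωB97M-V/def2-TZVP on geometries from B3LYP-D3(BJ)/def2-SVP in the gas phase wherever nothing else is named, with each barrier counted from the reactant at its lowest located minimum. The calculation finds a barrier of 59.8 kcal/mol in electronic energy above the reactant at its lowest located minimum at ωB97M-V/def2-TZVP//B3LYP-D3(BJ)/def2-SVP in the gas phase. The blind forecast of 38.0 kcal/mol for the barrier in electronic energy above the reactant at its lowest located minimum at ωB97M-V/def2-TZVP//B3LYP-D3(BJ)/def2-SVP in the gas phase was 21.8 kcal/mol too low.

Now go through the kinds of energy, one at a time. Put in zero-point energy and you have a barrier of 56.1 kcal/mol in electronic energy with zero-point energy above the reactant at its lowest located minimum at ωB97M-V/def2-TZVP//B3LYP-D3(BJ)/def2-SVP in the gas phase. Next comes enthalpy, with a barrier of 57.1 kcal/mol in enthalpy above the reactant at its lowest located minimum at ωB97M-V/def2-TZVP//B3LYP-D3(BJ)/def2-SVP in the gas phase. Harmonic free energy brings you to a barrier of 53.9 kcal/mol in free energy (harmonic, 1 atm) above the reactant at its lowest located minimum at ωB97M-V/def2-TZVP//B3LYP-D3(BJ)/def2-SVP in the gas phase.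

What does the treatment of low modes after Grimme do? It gives each vibration an entropy between that of a harmonic oscillator and that of a free rotor, the softer the vibration the closer to the rotor. With that treatment you arrive at a barrier of 54.7 kcal/mol in free energy (low modes after Grimme, 1 atm) above the reactant at its lowest located minimum at ωB97M-V/def2-TZVP//B3LYP-D3(BJ)/def2-SVP in the gas phase. Switch the standard state of the harmonic free energy and you have a barrier of 53.9 kcal/mol in free energy (harmonic, 1 M) above the reactant at its lowest located minimum at ωB97M-V/def2-TZVP//B3LYP-D3(BJ)/def2-SVP in the gas phase. The same switch under the Grimme treatment gives a barrier of 54.7 kcal/mol in free energy (low modes after Grimme, 1 M) above the reactant at its lowest located minimum at ωB97M-V/def2-TZVP//B3LYP-D3(BJ)/def2-SVP in the gas phase.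

From where do you count? Take the minimum at the reactant end of the path as your zero and you find a barrier of 59.8 kcal/mol in electronic energy above the minimum at the reactant end of the path at ωB97M-V/def2-TZVP//B3LYP-D3(BJ)/def2-SVP in the gas phase.

And where does the step lead? The path ends with a reaction energy in electronic energy between the minima at the two ends of the path at ωB97M-V/def2-TZVP//B3LYP-D3(BJ)/def2-SVP in the gas phase that comes to 44.0 kcal/mol. The geometry level has a reaction energy in electronic energy between the minima at the two ends of the path at B3LYP-D3(BJ)/def2-SVP in the gas phase that comes to 37.9 kcal/mol. The separated molecules show a reaction energy in electronic energy between the separate, relaxed molecules of the two sides at ωB97M-V/def2-TZVP//B3LYP-D3(BJ)/def2-SVP in the gas phase that comes to 48.9 kcal/mol. The blind forecast of 20.0 kcal/mol for the reaction energy in electronic energy between the separate, relaxed molecules of the two sides at ωB97M-V/def2-TZVP//B3LYP-D3(BJ)/def2-SVP in the gas phase was 28.9 kcal/mol too low.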